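Bonds to break in `COC[C@H:9]1[O:6][O:4][O:5][C@@H:1]1C>>C/[CH:1]=[O+:5]/[O-:4].COC[CH:9]=[O:6]`: C1-C9 and O4-O6, with no bond to make between atoms that start unbonded.

As drawn, from left to right, this step is a cycloreversion of a primary ozonide to a carbonyl oxide and a carbonyl compound.

The reactant is a saturated five-membered ring, C1, O5, O4, O6 and C9, with its three oxygens in an unbroken chain. C1 carries a methyl group and one hydrogen. C9 carries a methoxymethyl group and one hydrogen. Both ring carbons are drawn as stereocentres. Opening the ring gives two separate molecules. In the first, C1-O5 rises to a double bond, O5 bears a formal positive charge, and O4, now terminal, bears a formal negative charge. In the second, O6-C9 rises to a double bond, which makes C9 an aldehyde carbon.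

Geometries from B3LYP-D3(BJ)/def2-SVP; on them electronic energies in the gas phase, barriers from the reactant at its lowest located minimum.

This step's barrier reads 26.9 kcal/mol at M06-2X/def2-TZVP and 25.6 kcal/mol at ωB97M-V/def2-TZVP, a move by -1.3 kcal/mol.

Its class, 31 steps computed alike, has a median of -1.4 kcal/mol for that change, with eight of ten from -1.8 kcal/mol to -1.3 kcal/mol: this step lies at the upper edge of that span.

What carries over to a next step computed alike is the barrier at M06-2X/def2-TZVP plus the class's median, with an allowance of 0.4 kcal/mol, as an estimate of the barrier at ωB97M-V/def2-TZVP: it held in eight of ten or more of these steps.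

Left as it stands, this step's 26.9 kcal/mol at M06-2X/def2-TZVP lies 1.3 kcal/mol from its barrier at ωB97M-V/def2-TZVP; the sum with the median, 25.5 kcal/mol, is 0.1 kcal/mol off, within the allowance.

This step is one of the 31 steps counted. ωB97M-V/def2-TZVP puts the barriers of this class too high, and here B3LYP-D3(BJ)/def2-SVP happens to be the better guide: in the gas phase it gives this step an electronic barrier of 15.8 kcal/mol above the reactant at its lowest located minimum.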